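The forecaster reasoned from this drawing alone: `COC(OC)/[CH:9]=[CH:6]/[CH2:7][O:1][C:3](C)=[NH:4]>>COC(OC)[C@@H:9]([CH:6]=[CH2:7])[NH:4][C:3](C)=[O:1]`.

The step drawn here, read from left to right, is a [3,3]-sigmatropic rearrangement of an allylic imidate to an amide (the Overman type).

Reading the drawing for my own use: the imidate unit is O1, C3 and N4, with C3 in the middle and a double bond from C3 to N4. The allyl unit is C7, C6 and C9, with C7 as the methylene end joined to O1. A link from N4 to C9 closes a loop through these six atoms. The methyl group on C3 and the acetal carbon on C9 stand outside that loop. O1-C7 breaks and N4-C9 forms. C6-C9 drops to a single bond and C7-C6 rises to a double bond. N4-C3 drops to a single bond and C3-O1 rises to a double bond.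

The forecaster pictured one cyclic transition state holding all six atoms. The forecaster reasoned that the product gains a carbonyl group in place of an imine and an amide in place of an imidate. It reasoned that the step should run strongly downhill. The forecaster argued that the reorganisation of the bonds needs a fairly developed ring. It concluded that the transition state should be central. The forecaster expected O1-C7 to be stretched well past its normal length. It expected N4-C9 to be still rather long. The forecaster guessed a distance for each of these two bonds. The forecaster judged that neither the acetal group on C9 nor the methyl group on C3 would change this much. It reasoned that an unactivated imidate of this kind needs fairly vigorous heating. The forecaster inferred its barrier from that need for heat.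

Now the calculation, one question at a time. The reacting atoms form a ring of six atoms at the saddle point, and they lie roughly as in the chair form of cyclohexane. Along the path the bonds change in one stage. The saddle point itself has a single imaginary frequency of 489i cm-1.

Start with the bond that breaks. On the reactant side the optimised structure has O1-C7 at 1.44 Å at the reactant end of the path. The saddle point has O1-C7 at 1.88 Å at the transition state.

The forecast of 1.95 Å for O1-C7 turned out 0.07 Å too long, which counts as a hit.

Now the bond that forms, read from the other end of the path. The calculation has N4-C9 at 1.46 Å at the product end of the path. At the saddle point the structure has N4-C9 at 2.11 Å at the transition state.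

The forecast of 2.10 Å for N4-C9 turned out 0.01 Å too short, which counts as a hit.

Next question: how much of each bond is there at the saddle point? Bond orders are Wiberg bond orders in the IAO basis and charges are IAO charges, at B3LYP-D3(BJ)/def2-SVP. The two bonds drawn as forming and breaking carry a bond order of 0.34 for N4-C9 at the transition state and a bond order of 0.45 for O1-C7. On the imidate side of the ring stand a bond order of 1.33 for C3-O1 and a bond order of 1.54 for N4-C3. On the allyl side stand a bond order of 1.38 for C7-C6 and a bond order of 1.48 for C6-C9.

Turning those into progress along the path: N4-C9 has covered 35% of the way to its product bond order, and O1-C7 has covered 50% of the way to its product bond order. The two forming and breaking bonds have made 43% of their change in bond order on average. The same saddle point has a synchronicity of 0.82 at the transition state. The motion itself is worth a note too. N4-C9 makes up 36% of the stretching of the two forming and breaking bonds in the imaginary mode, and O1-C7 makes up 64% of the stretching of the two forming and breaking bonds in the imaginary mode.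

Where does the transition state sit between the two ends of the path? The blind forecast that the transition state would be central holds: the saddle point is central.

Charges next, on the two heteroatoms of the imidate unit. For the oxygen the calculation sets -0.34 e on O1 at the reactant end of the path beside -0.44 e on O1 at the transition state. For the nitrogen the pair is -0.52 e on N4 at the reactant end of the path and -0.46 e on N4 at the transition state.

That leaves the energies, which I am keeping for the end of these notes. Unless something else is named, an energy here is an electronic energy at ωB97M-V/def2-TZVP on geometries from B3LYP-D3(BJ)/def2-SVP in the gas phase and a barrier is counted from the minimum at the reactant end of the path. The step as a whole comes with a -16.6 kcal/mol reaction energy in electronic energy between the minima at the two ends of the path at ωB97M-V/def2-TZVP//B3LYP-D3(BJ)/def2-SVP in the gas phase. The climb to the saddle point comes out as a 39.0 kcal/mol barrier in electronic energy above the minimum at the reactant end of the path at ωB97M-V/def2-TZVP//B3LYP-D3(BJ)/def2-SVP in the gas phase.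

The blind forecast of 27.5 kcal/mol for the barrier in electronic energy above the minimum at the reactant end of the path at ωB97M-V/def2-TZVP//B3LYP-D3(BJ)/def2-SVP in the gas phase turned out 11.5 kcal/mol too low.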